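`C[S@@:2](=[O:3])[C@:4](C)(c1ccccc1)[CH3:5]`

Look at the sulfur first: in the reactant `C[S@@](=O)C(C)(C)c1ccccc1`, S2 carries a methyl group and the oxygen O3, drawn as a double bond, and its third partner is the carbon C4. C4 in turn carries a phenyl ring, a methyl group and C5, a second methyl carbon, and H5 is one of the three hydrogens on C5. O3 and H5 are the two atoms to keep an eye on. The reaction as drawn is `C[S@@:2](=[O:3])[C@:4](C)(c1ccccc1)[CH3:5]>>C[S:2][OH:3].C[C:4](c1ccccc1)=[CH2:5]`. As drawn, from left to right, this step is a sulfoxide syn elimination.

One molecule goes in and two come out. H5 passes from C5 to O3: the C5-H5 bond breaks and the O3-H5 bond forms. The C4-S2 bond breaks as well, and that is the cut that separates the two products. The sulfur product `C[S:2][OH:3]` is methanesulfenic acid, in which S2 has only single bonds, one to its methyl carbon and one to O3, and O3 bears the former H5. The carbon product `[CH2:5]=[C:4](C)c1ccccc1` is alpha-methylstyrene. In it the C5-C4 bond rises to a double bond, with C5 as a methylene end.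

Each barrier stands above the reactant at its lowest located minimum; the structures are the gas-phase ones throughout, and a solvent model is laid on them in single-point calculations; one level serves throughout, B3LYP-D3(BJ)/def2-SVP, and the energies are electronic. From a conductor-like polarizable continuum model of acetonitrile to the SMD (solvation model based on density) continuum model of acetonitrile this step's barrier goes from 21.5 kcal/mol to 20.7 kcal/mol, and the shift is -0.8 kcal/mol. With 96 steps of this class counted, the median of the shifts is -0.8 kcal/mol, and -1.0 kcal/mol to -0.4 kcal/mol is the span of eight in ten; this step belongs to those counted and lies within that span. When a further step of the class is taken up, the estimate of the barrier in the SMD model of acetonitrile is the value in the conductor-like model of acetonitrile less 0.8 kcal/mol, the margin being 0.4 kcal/mol, the span's greatest distance from the median; the margin tells how well the one model's barrier can stand in for the other's, nothing on either model's accuracy. Put to this step, the rule gives 21.5 kcal/mol less 0.8 kcal/mol, or 20.7 kcal/mol: to the tenth the barrier computed in the SMD model of acetonitrile; without the 0.8 kcal/mol of the rule the gap is 0.8 kcal/mol. On the same geometries the more reliable ωB97M-V/def2-TZVP puts this step's gas-phase barrier 14.7 kcal/mol higher than B3LYP-D3(BJ)/def2-SVP does.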